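In the reaction `C[Si](C)(C)O[C:1](=[CH2:8])[CH2:2][S@@:5](C)=[O:3]>>C[Si](C)(C)O[C:1]([CH2:8][O:3][S:5]C)=[CH2:2]`, a trimethylsilyloxy group sits on C1 and a methyl group on S5. The step drawn here, read from left to right, is a [2,3]-sigmatropic rearrangement of an allylic sulfoxide or selenoxide (the Mislow-Evans type). The reactant is a silyl enol ether and a sulfoxide in one molecule. C1 is an alkene carbon: it bears the trimethylsilyloxy group through oxygen, a double bond to the methylene carbon C8, and a single bond to the methylene carbon C2. C2 links C1 to S5. S5 bears the methyl group and the oxygen O3, and it is drawn with a defined configuration. The five atoms C8, C1, C2, S5 and O3 form an open chain, with C8 at one end and O3 at the other. The silicon with its three methyl groups, the oxygen on C1 and the methyl group on S5 all stand outside this chain. C8 carries two hydrogens, and C2 carries two hydrogens beside its bonds to C1 and S5. Five bonds change in the step. C8-O3 forms, joining the two ends of the chain. C2-S5 breaks, detaching sulfur from the carbon skeleton. C1-C2 rises to a double bond, and C8-C1 and S5-O3 each drop to a single bond. The product `[CH2:2]=[C:1]([CH2:8][O:3][S:5]C)O[Si](C)(C)C` is again a silyl enol ether, its double bond now ending in the methylene carbon C2, while C8 bears O3, which links it to S5 and the methyl group: a sulfenate ester, with a carbon-oxygen-sulfur link that the reactant lacks. Geometries from B3LYP-D3(BJ)/def2-SVP; on them electronic energies in the gas phase, barriers from the reactant at its lowest located minimum. 18.6 kcal/mol at B3LYP-D3(BJ)/def2-SVP, 31.9 kcal/mol at ωB97M-V/def2-TZVP: this step's barrier moves by +13.3 kcal/mol between the two. For that change the class's median is +12.1 kcal/mol over 63 steps computed alike; eight of ten lie between +7.2 kcal/mol and +13.2 kcal/mol; this step lies over the upper end of that span. For a next step of this class computed alike: add the class's median to the barrier at B3LYP-D3(BJ)/def2-SVP and allow for 4.9 kcal/mol: in eight of ten or more of these steps the sum lay that near the barrier at ωB97M-V/def2-TZVP. For this step the sum is 30.7 kcal/mol and the barrier at ωB97M-V/def2-TZVP 31.9 kcal/mol: 1.2 kcal/mol apart, within the allowance; the allowance is the longer of the span's two sides, so a step beyond the span's nearer end can still lie within the allowance; taken as it is, the barrier at B3LYP-D3(BJ)/def2-SVP misses that at ωB97M-V/def2-TZVP by 13.3 kcal/mol; this step is one of the 63 steps counted.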